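`CO[C:6]1=[C:1]([Si](C)(C)C)[CH2:8][S:7](=O)(=O)[CH2:2]1>>CO[C:6]([C:1]([Si](C)(C)C)=[CH2:8])=[CH2:2].O=[S:7]=O`

`CO[C:6]1=[C:1](OC(C)C)[CH2:8][S:7](=O)(=O)[CH2:2]1>>CO[C:6]([C:1](OC(C)C)=[CH2:8])=[CH2:2].O=[S:7]=O`

Taken from left to right as drawn, the one reaction is a cheletropic loss of sulfur dioxide from a 3-sulfolene to a diene and so is the other.

Both reactions have one molecule on the left-hand side: a five-membered ring of C1, C8, S7, C2 and C6, with a methoxy group on C6 and two oxygens on S7. Both have two molecules on the right-hand side: an open-chain diene and sulfur dioxide, which holds S7 and its two oxygens. The bonds C8-S7 and C2-S7 are gone on the right-hand side, and S7 is bonded to no carbon there. C8 and C2 are the methylene ends of the diene: C8-C1 rises to a double bond, C6-C2 rises to a double bond, and C1-C6 drops to a single bond. The one group that is changed stands on C1: a trimethylsilyl group, joined through silicon, in the trimethylsilyl member, and an isopropoxy group, joined through oxygen, in the isopropoxy member. On each side of both reactions the group sits on an atom whose bonds change. On the left-hand side C1 is a ring carbon of the double bond, next to C8 and two bonds from S7; on the right-hand side C1 is an inner carbon of the diene, between C8 and C6.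

The structures of reactants and products were optimised once, at B3LYP-D3(BJ)/def2-SVP, and both levels use them; lower means further towards the negative; at 1.0 kcal/mol or less apart, two reaction energies are too close to call; the four reaction energies are electronic energies, computed for the gas phase; both reaction energies are defined alike: the difference between the separate, relaxed molecules of the two sides, with the left-hand side subtracted. The trimethylsilyl member's reaction energy at B3LYP-D3(BJ)/def2-SVP amounts to 8.3 kcal/mol, the isopropoxy member's to 2.4 kcal/mol: the isopropoxy member is lower in reaction energy by 5.9 kcal/mol. At B3LYP-D3(BJ)/def2-TZVP the trimethylsilyl member shows a reaction energy of 14.0 kcal/mol, the isopropoxy member one of 7.2 kcal/mol, so that the isopropoxy member lies 6.8 kcal/mol lower. The isopropoxy member's reaction energy less the trimethylsilyl member's equals the energy of an exchange on paper, in which the isopropoxy member's reaction runs forwards and the trimethylsilyl member's backwards. Putting B3LYP-D3(BJ)/def2-TZVP in place of B3LYP-D3(BJ)/def2-SVP shifts the trimethylsilyl member's reaction energy by +5.7 kcal/mol and the isopropoxy member's by +4.8 kcal/mol; that takes the difference from -5.9 kcal/mol to -6.8 kcal/mol: a change of 0.9 kcal/mol. Within the class (397 counted pairs from 293 reactions), one reaction energy shifts by 4.3 kcal/mol and a pair's difference by 0.5 kcal/mol (median sizes); in eight pairs out of ten the difference changes by 1.1 kcal/mol at most; a lower member can be named at B3LYP-D3(BJ)/def2-SVP in 300 pairs: at B3LYP-D3(BJ)/def2-TZVP the same member is lower in 274, the other in none, and the call is too close in 26; this pair was itself counted. Given a further pair from this class, take the difference as it stands at B3LYP-D3(BJ)/def2-SVP and use that value at B3LYP-D3(BJ)/def2-TZVP: eight pairs out of ten stay within 1.1 kcal/mol; the lower member stays the lower in 274 of 300 pairs that can be ranked; single reaction energies are shifted at least twice as much, 4.3 kcal/mol against 0.5 kcal/mol in the median; the counts compare one setting with the other and give no verdict on either level. In this pair the difference changes by 0.9 kcal/mol, within the rule's 1.1 kcal/mol; at B3LYP-D3(BJ)/def2-SVP as at B3LYP-D3(BJ)/def2-TZVP, the lower reaction energy belongs to the isopropoxy member.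

How often such an estimate holds was counted on some computed cases of the class; for further cases it may hold less often.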